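Student: What has to happen to the bonds in `C=[C:6](C)[NH:8][CH:2](C)[N:7](C)N>>[H]/[N:8]=[CH:2]/C.C=[C:6](C)[N:7](C)N`, and what does its barrier come to in two kinds of calculation?

Tutor: Let us take the bonds by their labels: N7-C6 has to form, and N8-C6 and C2-N7 have to break. What changes in this step is this: a carbon-nitrogen bond forms, two carbon-nitrogen bonds break and a carbon-nitrogen single bond becomes a double bond; the class of this step holds steps that start from one molecule, taken from a public data set and computed anew, that share one pattern of such changes with it. The sorting looks at the changing bonds and at which of them share an atom, at nothing beyond in the molecule; the members hold up to 10 non-hydrogen atoms. Now look at the one molecule we start from, `C=[C:6](C)[NH:8][CH:2](C)[N:7](C)N`. Three links of its chain concern us: C6 is joined to N8, N8 to C2, and C2 to N7. C6 carries a methyl group and a methylene end, which is joined to it by a double bond. N8 bears one hydrogen. C2 bears one hydrogen and a methyl group, and it holds two nitrogen atoms, N8 and N7. N7 bears no hydrogen: it carries a methyl group and an amino group, and this gives it a nitrogen-nitrogen bond. At the saddle point the reacting atoms C6, N8, C2 and N7 form a ring of four atoms. The one molecule ends as two. In `[H]/[N:8]=[CH:2]/C`, C2-N8 rises to a double bond: N8 now bears C2 and its hydrogen, and C2 bears N8, its hydrogen and its methyl group. In `C=[C:6](C)[N:7](C)N`, the new bond N7-C6 puts C6, with its methyl group and methylene end, on N7 where C2 stood.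

On geometries from B3LYP-D3(BJ)/def2-SVP throughout: electronic energies in the gas phase, with barriers from the minimum at the reactant end of the path. This step's barrier is 73.5 kcal/mol at B3LYP-D3(BJ)/def2-SVP and 70.5 kcal/mol at ωB97M-V/def2-TZVP: it moves by -3.0 kcal/mol. Its class, 162 steps computed alike, has a median of +0.1 kcal/mol for that change, with eight of ten from -2.4 kcal/mol to +4.5 kcal/mol: this step lies under the lower end of that span. The class's median move, +0.1 kcal/mol, is small: what counts on a next step of this class computed alike is the allowance: the barrier at B3LYP-D3(BJ)/def2-SVP with the median added came within 4.4 kcal/mol of the barrier at ωB97M-V/def2-TZVP in eight of ten or more of these steps. Taken as it is, this step's barrier at B3LYP-D3(BJ)/def2-SVP misses the one at ωB97M-V/def2-TZVP by 3.0 kcal/mol; with the median added the sum reads 73.6 kcal/mol and misses by 3.1 kcal/mol: within the allowance; here the barrier at B3LYP-D3(BJ)/def2-SVP taken as it is lies nearer than the sum; the allowance is the greater distance from the median to an end of the span, so a step past the end nearer the median may still lie within it. The 162 steps counted include this step.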